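What sits on the atoms that react? The reactant is the thionocarbonate `CO[C:5](=[S:2])[O:1][c:7]1ccc(C(C)=O)cc1`. Its central carbon, C5, carries a methoxy group, a double bond to S2 and a single bond to O1. O1 bridges C5 and C7, and C7 is a carbon of a benzene ring. The two ring carbons next to C7 each carry a hydrogen, and the ring carbon opposite C7 bears an acetyl group. S2 has C5 as its sole neighbour.

What stands on the other side? The product is the thiocarbonate `CO[C:5]([S:2][c:7]1ccc(C(C)=O)cc1)=[O:1]`. As drawn, from left to right, this step is a 1,3 shift of an aryl group from oxygen to sulfur in O-aryl thiono compounds.

Which bonds are new and which are gone? On the product side C7-S2 forms, joining the ring carbon to sulfur. C7-O1 breaks, and O1 has no link to the ring in the product.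

What becomes of the bonds at the central carbon? O1-C5 rises to a double bond, and C5-S2 drops to a single bond. O1 is now the carbonyl oxygen on C5, with C5 as its sole neighbour. S2 now bridges C5 and C7, the place that O1 held in the reactant.

A reaction energy is the difference between the reactant and the product, each at its lowest located minimum; both levels are run on one set of geometries, from B3LYP-D3(BJ)/def2-SVP; all energies are electronic energies in the gas phase.

For this step the calculation gives a reaction energy of -13.2 kcal/mol at M06-2X/def2-TZVP and of -14.4 kcal/mol at ωB97M-V/def2-TZVP; the shift is -1.2 kcal/mol.

For this class (253 counted steps), the median shift is -1.2 kcal/mol and eight of ten fall between -1.5 kcal/mol and -1.1 kcal/mol; this step is among those counted and lies inside that span.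

With a further step of this class in hand, take 1.2 kcal/mol off its reaction energy at M06-2X/def2-TZVP to estimate the one at ωB97M-V/def2-TZVP, allowing 0.3 kcal/mol, that span's farthest reach from its median; that margin is on the change of level alone.

Worked on this step, -13.2 kcal/mol less 1.2 kcal/mol makes -14.4 kcal/mol: the value at ωB97M-V/def2-TZVP, to the tenth; if the 1.2 kcal/mol is left out, the gap comes to 1.2 kcal/mol.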